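Notes on this step, drawn as `Brc1cc[c:9]([N:1]=[N+:6]=[N-:3])[n:7]c1>>Brc1cc[c:9]2[n:1][n:6][n:3][n:7]2c1`: the azide group sits on C9, and the ring neighbour of C9, N7, is a pyridine nitrogen that carries no substituent. As drawn, from left to right, this step is an azide-tetrazole ring closure.

Left side: a bromopyridine with a chain of three nitrogens on one ring carbon. The chain runs N1, N6, N3, with N1 bonded to C9, N6 drawn with the formal plus charge and N3, the chain end, drawn with the formal minus charge. Bromine stands on an unlabelled ring carbon, two ring bonds away from N7 and opposite C9.

Right side: an isomer of that molecule, a tetrazole ring fused to the pyridine ring, with no formal charges drawn. This product has a five-membered ring and a six-membered ring sharing one edge. C9 and N7 are the two shared atoms.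

One bond is new: N7-N3 forms, tying the chain end to the ring nitrogen. No bond is drawn as broken. C9-N1, a single bond in the azide, gains double-bond character. N6-N3, drawn double on the left, lies inside the tetrazole ring on the right. N7 ends up with three neighbours: C9, N3 and its ring carbon from the left side.

Reaction energies are differences between the reactant and the product, each at its lowest located minimum; electronic energies in the gas phase are used throughout; the geometries come from B3LYP-D3(BJ)/def2-SVP and stay the same at both levels. This step's reaction energy is 4.0 kcal/mol at B3LYP/def2-SVP and 3.2 kcal/mol at B3LYP-D3(BJ)/def2-SVP; that is a shift of -0.8 kcal/mol. Over 401 counted steps of this class, the shift has its median at -0.8 kcal/mol; -1.2 kcal/mol to -0.3 kcal/mol holds eight of ten; among those counted, this step lies inside that span. For a further step in this class, take 0.8 kcal/mol off the value at B3LYP/def2-SVP, and the result estimates that step's reaction energy at B3LYP-D3(BJ)/def2-SVP, with a margin of 0.5 kcal/mol, that span's farthest reach from its median; the margin tells how well the one level can stand in for the other in this class, not how accurate either is. Worked on this step, 4.0 kcal/mol less 0.8 kcal/mol makes 3.2 kcal/mol: the value at B3LYP-D3(BJ)/def2-SVP, to the tenth. On the same geometries the more reliable ωB97M-V/def2-TZVP gives this step a reaction energy of -2.6 kcal/mol. In electronic energy the step is therefore downhill, not uphill.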